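`CO[C@@:10]12[CH:5]=[CH:4][C@@H:9]([C:11](=O)[O:2]1)[C:3](SC)=[CH:7]2`

The one position that varies here is the group on C10, and four groups are tried there: methoxy, trifluoromethyl, methyl and phenyl. As a synthetic chemist I start from the drawing, and the methoxy member gives it in full: `CO[C@@:10]12[CH:5]=[CH:4][C@@H:9]([C:11](=O)[O:2]1)[C:3](SC)=[CH:7]2>>CO[c:10]1[cH:5][cH:4][cH:9][c:3](SC)[cH:7]1.O=[C:11]=[O:2]`. The same skeleton with trifluoromethyl, methyl and phenyl in that place is `CSC1=C[C@@]2(C(F)(F)F)C=C[C@@H]1C(=O)O2`, `CSC1=C[C@]2(C)C=C[C@H]1C(=O)O2` and `CSC1=C[C@]2(c3ccccc3)C=C[C@H]1C(=O)O2`.

Start with what all four share. The six carbons C10, C5, C4, C9, C3 and C7 form a ring with two double bonds, one between C4 and C5, the other between C3 and C7. A methylthio group sits on C3. Across the ring, from C9 to C10, runs a bridge of two atoms: C11, which also carries a carbonyl oxygen, and O2. Two atoms lie between C9 and C10 on every route through the molecule: C5 and C4, C7 and C3, O2 and C11.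

In every member the same two bonds break, C9-C11 and C10-O2. The bridge comes away as carbon dioxide, and O2-C11 rises to a double bond. As drawn, no new bond joins atoms that were apart: one molecule comes apart into two. The six-membered ring stays behind as a benzene ring, with the methylthio group on C3 and the varied group on C10, and C7 stands between those two carbons.

What changes from member to member sits right on a reacting atom, for C10 is the carbon that gives up O2. C9, at the other end of the bridge, carries a hydrogen in all four members. The four groups sort by the atom that touches C10. In the methoxy member that atom is oxygen, and C10 then holds two oxygens, O2 and the one of the methoxy group. In the other three members the atom is carbon: the carbon of the trifluoromethyl group with its three fluorines, the carbon of the methyl group with its three hydrogens, and a ring carbon in the phenyl member.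

That leaves some plain questions for anyone who wants to lose carbon dioxide from such a skeleton. How high is the climb in each member? Does the energy of the whole reaction run along with it? And what at the transition state changes from member to member along with the climb?

Take the climb now. What follows is electronic energy at ωB97M-V/def2-TZVP on geometries from B3LYP-D3(BJ)/def2-SVP in the gas phase wherever nothing else is named, with each barrier counted from the minimum at the reactant end of the path. In rising order of the barrier in electronic energy above the minimum at the reactant end of the path at ωB97M-V/def2-TZVP//B3LYP-D3(BJ)/def2-SVP in the gas phase: the methoxy member, 8.6 kcal/mol; the phenyl member, 13.7 kcal/mol; the methyl member, 14.8 kcal/mol; the trifluoromethyl member, 20.2 kcal/mol. Across the four groups the calculation finds a range of 11.6 kcal/mol between the lowest and the highest value of the barrier in electronic energy above the minimum at the reactant end of the path at ωB97M-V/def2-TZVP//B3LYP-D3(BJ)/def2-SVP in the gas phase in the series.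

Each member ends in the same kind of pair, a benzene ring with two groups on it and carbon dioxide, and the energy between the two ends of the path comes next. The calculation arrives at a reaction energy of -45.7 kcal/mol in electronic energy between the minima at the two ends of the path at ωB97M-V/def2-TZVP//B3LYP-D3(BJ)/def2-SVP in the gas phase for the methoxy member. Next to it stands a reaction energy of -46.5 kcal/mol in electronic energy between the minima at the two ends of the path at ωB97M-V/def2-TZVP//B3LYP-D3(BJ)/def2-SVP in the gas phase for the trifluoromethyl member. Then comes a reaction energy of -45.2 kcal/mol in electronic energy between the minima at the two ends of the path at ωB97M-V/def2-TZVP//B3LYP-D3(BJ)/def2-SVP in the gas phase for the methyl member. Beside these stands a reaction energy of -48.4 kcal/mol in electronic energy between the minima at the two ends of the path at ωB97M-V/def2-TZVP//B3LYP-D3(BJ)/def2-SVP in the gas phase for the phenyl member. Does the reaction energy go along with the barrier here?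

Among the four members, in two of the four pairs that differ in both, the lower barrier in electronic energy above the minimum at the reactant end of the path at ωB97M-V/def2-TZVP//B3LYP-D3(BJ)/def2-SVP in the gas phase goes with the lower reaction energy between the minima at the two ends of the path, in the other two with the higher: the two do not go one way together; in two further pairs the barrier differs though the reaction energy does not.

Now the transition state itself. The charges are IAO charges and the bond orders are of Wiberg's kind, in the IAO basis, at B3LYP-D3(BJ)/def2-SVP. The transition state is early in all four members. And the C9-C11 distance at the transition state? The optimised structures have C9-C11 measuring 1.62 Å at the transition state of the methoxy member and C9-C11 measuring 1.72 Å at the transition state of the trifluoromethyl member. The remaining two have C9-C11 measuring 1.67 Å at the transition state of the methyl member and C9-C11 measuring 1.64 Å at the transition state of the phenyl member.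

Among the four members, in every pair that differs in both, the lower barrier in electronic energy above the minimum at the reactant end of the path at ωB97M-V/def2-TZVP//B3LYP-D3(BJ)/def2-SVP in the gas phase goes with the shorter C9-C11 distance at the transition state; in two further pairs the barrier differs though that distance does not.

Now the carbon that carries the group. In rising order of the charge on C10 at the transition state: the trifluoromethyl member, 0.13 e; the phenyl member, 0.19 e, and the methyl member, 0.21 e, about the same; the methoxy member, 0.37 e.

Among the four members, in every pair that differs in both, the lower barrier in electronic energy above the minimum at the reactant end of the path at ωB97M-V/def2-TZVP//B3LYP-D3(BJ)/def2-SVP in the gas phase goes with the more positive charge on C10 at the transition state; in one further pair the barrier differs though that charge does not.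

Now O2, the atom that C10 gives up. The structures carry a charge of -0.44 e on O2 at the transition state of the methoxy member and a charge of -0.41 e on O2 at the transition state of the trifluoromethyl member. Beside them stand a charge of -0.43 e on O2 at the transition state of the methyl member and a charge of -0.42 e on O2 at the transition state of the phenyl member.

Then the two bonds that break: how far has each one come at the transition state, the one on the carbon with the varied group and the one on C9? C9-C11 has covered 12% of the way to its product bond order at the transition state of the methoxy member, and C10-O2 has covered 44% of the way to its product bond order. Then, C9-C11 has covered 25% of the way to its product bond order at the transition state of the trifluoromethyl member, and C10-O2 has covered 52% of the way to its product bond order. Two members remain. C9-C11 has covered 19% of the way to its product bond order at the transition state of the methyl member, and C10-O2 has covered 49% of the way to its product bond order. C9-C11 has covered 15% of the way to its product bond order at the transition state of the phenyl member, and C10-O2 has covered 45% of the way to its product bond order.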